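What could the forecaster see? It saw the drawing of the two molecules, the bonds that change, the level of theory and the question asked. Energies, lengths and bond orders of the calculation stayed out of its sight. The step drawn here, read from left to right, is a 1,3-dipolar cycloaddition of an azide to an alkene. Partner A is `N#CC[N:7]=[N+:6]=[N-:1]`, which bears N1, N6 and N7, and partner B is `[CH2:3]=[CH:2]CC(C)C`, which bears C2 and C3. In the product, N7 carries the cyanomethyl group and is bonded to C2, the ring carbon with the branched alkyl chain. N1 is bonded to C3, the methylene end, and the ring of the product holds five atoms. Two bonds must form, N7-C2 and N1-C3.

What can be reasoned from that much? A forecaster has to settle a barrier, two lengths and the look of the transition state. The forecaster reasoned that an alkene with only an alkyl branch would be neither strongly nucleophilic nor electrophilic. It thought that the cyanomethyl group on N7 would lower the orbitals of the azide somewhat and help the reaction a little. It also expected a large entropic penalty for bringing two molecules together into one ordered ring. The forecaster concluded that the barrier in free energy would combine an electronic part with that penalty.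

For the lengths, the forecaster expected N1-C3 to be the shorter contact, since N1 should be the more reactive end of the dipole and C3 the open methylene carbon. It expected N7-C2 to trail, with a substituted nitrogen meeting the internal carbon. Both distances were thought to be still remote from single-bond values. The forecaster inferred a central transition state from these distances and from an alkene that would be only partly pyramidalized.

What has to be known first is where the two contacts stand at the saddle point. The optimised structure has N1-C3 at 2.11 Å at the transition state. The forecast of 2.10 Å for N1-C3 is 0.01 Å shorter than the calculated value and counts as a hit. The other new bond stands at N7-C2 at 2.22 Å, and the forecast of 2.30 Å for N7-C2 is 0.08 Å longer than the calculated value and counts as a hit. For scale, the finished ring has N7-C2 at 1.48 Å at the product end of the path and N1-C3 at 1.48 Å.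

How much bond stands behind those contacts? That takes a bond order. The bond orders are of Wiberg's kind, in the IAO basis and the charges are IAO charges, at B3LYP-D3(BJ)/def2-SVP. The two new bonds show an N7-C2 bond order of 0.29 at the transition state and an N1-C3 bond order of 0.38. In the rest of the reacting frame the calculation has an N7-N6 bond order of 1.39, a C2-C3 bond order of 1.55 and an N6-N1 bond order of 2.10. How far along the way does that place each new bond? N7-C2 stands at 31% of its change in bond order, and N1-C3 stands at 38% of its change in bond order. The two forming bonds have made 34% of their change in bond order on average. The blind forecast that the transition state would be central does not hold: the saddle point is early. Does anything stand between the two ends of the path? Along the path the bonds change in one stage.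

Has charge moved at the reacting atoms? A charge at the saddle point needs its starting value beside it. The substituted nitrogen carries -0.29 e on N7 at the reactant end of the path and -0.23 e on N7 at the transition state. Its carbon partner carries -0.12 e on C2 at the reactant end of the path and -0.07 e on C2 at the transition state.

Which pair of frontier orbitals lies closer? The gap from the HOMO of partner A to the LUMO of partner B at B3LYP-D3(BJ)/def2-SVP, 8.2 eV, is larger than the gap from the HOMO of partner B to the LUMO of partner A at B3LYP-D3(BJ)/def2-SVP, 5.4 eV.

What does it cost to reach this geometry? The level is ωB97M-V/def2-TZVP//B3LYP-D3(BJ)/def2-SVP in the gas phase and the energies are given in free energy (harmonic, 1 M), unless something else is named; a barrier is counted from the separated molecules. The electronic distortion energy of partner A at B3LYP-D3(BJ)/def2-SVP in the gas phase, 21.4 kcal/mol, is larger than that of partner B, 6.5 kcal/mol. Set against that cost stands an electronic interaction energy of -16.3 kcal/mol between the two distorted partners at the transition state at B3LYP-D3(BJ)/def2-SVP in the gas phase. Where does the step end? It ends with a -18.8 kcal/mol reaction energy in free energy (harmonic, 1 M) between the separate, relaxed molecules of the two sides at ωB97M-V/def2-TZVP//B3LYP-D3(BJ)/def2-SVP in the gas phase.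

That leaves the height of the climb. The electronic surface has a barrier of 11.5 kcal/mol in electronic energy above the separated molecules at B3LYP-D3(BJ)/def2-SVP in the gas phase. The quantity that decides the question of the climb here is a barrier of 30.1 kcal/mol in free energy (harmonic, 1 M) above the separated molecules at ωB97M-V/def2-TZVP//B3LYP-D3(BJ)/def2-SVP in the gas phase. The blind forecast of 28.0 kcal/mol for the barrier in free energy (harmonic, 1 M) above the separated molecules at ωB97M-V/def2-TZVP//B3LYP-D3(BJ)/def2-SVP in the gas phase lies 2.1 kcal/mol under the calculated value.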